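Start with what sits around the reacting atoms in `C/[N:5]=[C:7](C)/[CH:4]=[CH:9]\N`. N5 is an imine nitrogen that carries a methyl group and is double-bonded to C7. C7 carries a methyl group of its own and is joined by a single bond to C4. C4 bears one hydrogen and is double-bonded to C9, and C9 carries a hydrogen and a primary amino group. So the chain N5, C7, C4, C9 is a four-atom run of alternating double and single bonds, with nitrogen at one end and an amino-bearing carbon at the other.

The product `C[N:5]1[C@@H:9](N)[CH:4]=[C:7]1C` is a four-membered ring made of exactly these four atoms. C9-N5 forms and closes the ring. C4-C9 drops to a single bond, C7-C4 rises to a double bond, and C7-N5 drops to a single bond. In the ring, N5 keeps its methyl group and now has three single bonds, and C9 becomes a stereocentre holding the amino group, a hydrogen, N5 and C4. The reacting atoms at the transition state form a ring of four atoms.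

What is open? How high is the climb to such a ring closure? Where along the bond changes does the top lie? How long is the new bond there, and how far has it come?

Two conventions are needed to read what follows. On energies: unless something else is named, an energy here is an electronic energy at B3LYP-D3(BJ)/def2-SVP in the gas phase, and a barrier is counted from the minimum at the reactant end of the path. On bonding: by bond order is meant the Wiberg bond order in the IAO basis, by charge the IAO charge.

Now walk the path from the open chain, keeping an eye on the gap between the two chain ends, N5 and C9. According to the calculation, 5% into the stretch of the path in which the bonds change, the electronic energy at B3LYP-D3(BJ)/def2-SVP in the gas phase stands at 44.2 kcal/mol above the minimum at the reactant end of the path; C9-N5 is 2.40 Å long (bond order 0.14).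

The next thing to look for is the top. Where is it? The calculation finds that the transition state lies at 36% of the stretch of the path in which the bonds change, and judged by how far the bond changes have come, the transition state is early. The separation between the chain ends at this place answers the third question: 36% into the stretch of the path in which the bonds change, the electronic energy at B3LYP-D3(BJ)/def2-SVP in the gas phase stands at 52.0 kcal/mol above the minimum at the reactant end of the path; C9-N5 is 2.18 Å long (bond order 0.37).

Beyond the top, keep watching the same contact and ask where its bond order passes the midpoint of its change. The calculation places this as follows: C9-N5 is half changed at 48% of the stretch of the path in which the bonds change. A point close to that mark is available, and there 51% into the stretch of the path in which the bonds change, the electronic energy at B3LYP-D3(BJ)/def2-SVP in the gas phase stands at 50.2 kcal/mol above the minimum at the reactant end of the path; C9-N5 is 2.05 Å long (bond order 0.51).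

Does the path show any pause or intermediate between chain and ring? By the calculation, the path runs in one stage.

That leaves the height of the climb. For the ring closure the calculation gives a barrier of 52.0 kcal/mol in electronic energy above the minimum at the reactant end of the path at B3LYP-D3(BJ)/def2-SVP in the gas phase. With the energy taken again on the same geometries, the calculation gives a barrier of 51.4 kcal/mol in electronic energy above the minimum at the reactant end of the path at ωB97M-V/def2-TZVP//B3LYP-D3(BJ)/def2-SVP in the gas phase.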